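`C[C@@H:7]1[CH:5]=[C:3](c2cccc(F)c2)[CH2:8][S:1]1(=O)=O>>C/[CH:7]=[CH:5]/[C:3](c1cccc(F)c1)=[CH2:8].O=[S:1]=O`

`C[Si](C)(C)O[C:3]1=[CH:5][C@@H:7](C)[S:1](=O)(=O)[CH2:8]1>>C[Si](C)(C)O[C:3](/[CH:5]=[CH:7]/C)=[CH2:8].O=[S:1]=O`

One class holds both reactions shown: taken from left to right as drawn, either one is a cheletropic loss of sulfur dioxide from a 3-sulfolene to a diene.

Both reactions start from one ring skeleton: five members, S1, C7, C5, C3 and C8, with two oxygens on S1, a methyl group on C7 and a double bond between C5 and C3. In each member that ring is the whole left-hand side, a single molecule. The right-hand side is two molecules: sulfur dioxide, made up of S1 and its two oxygens, and an open-chain diene with the carbon chain C7, C5, C3, C8.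

The bond changes are one set for both reactions. Two bonds are gone, C7-S1 and C8-S1, both to sulfur. C7-C5 rises to a double bond, and C3-C8 rises to a double bond as well. C5-C3 drops to a single bond.

The one group that is changed sits on C3, on both sides of each reaction. In the 3-fluorophenyl member it is the 3-fluorophenyl group, bonded to C3 through a ring carbon. In the trimethylsiloxy member it is the trimethylsiloxy group, bonded to C3 through its oxygen. So the group stands directly on an atom whose bonds change. C3 has no bond to S1: on the left, C8 stands between them, and C5 stands between C3 and C7. On the right, C3 is an inner carbon of the diene, with C8 as its terminal neighbour.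

The same structures, those optimised at B3LYP-D3(BJ)/def2-SVP, are used at both levels; neither the kind of energy nor the medium changes: each number is an electronic reaction energy in the gas phase; a difference of 1.0 kcal/mol or less is too close to call; above that, the lower reaction energy is the more negative or less positive one; one definition serves both members: right-hand side less left-hand side, taken between the separate, relaxed molecules of the two sides.

At B3LYP/def2-SVP the reaction energy of the 3-fluorophenyl member is 2.7 kcal/mol and that of the trimethylsiloxy member 0.1 kcal/mol, so that the trimethylsiloxy member lies 2.6 kcal/mol lower.

The reaction energies at B3LYP-D3(BJ)/def2-SVP are 10.1 kcal/mol (the 3-fluorophenyl member) and 8.6 kcal/mol (the trimethylsiloxy member): the trimethylsiloxy member is lower in reaction energy by 1.5 kcal/mol.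

On paper, the trimethylsiloxy member's reaction forwards and the 3-fluorophenyl member's backwards add up to an exchange, whose energy is the trimethylsiloxy member's reaction energy less the 3-fluorophenyl member's.

As the level changes, the 3-fluorophenyl member's reaction energy shifts by +7.4 kcal/mol, the trimethylsiloxy member's by +8.5 kcal/mol; the difference reads -2.6 kcal/mol at B3LYP/def2-SVP and -1.5 kcal/mol at B3LYP-D3(BJ)/def2-SVP and so changes by 1.1 kcal/mol.

For 438 counted pairs from 294 reactions of the class, this change of level shifts a reaction energy by 7.8 kcal/mol and the difference within a pair by 0.4 kcal/mol, median sizes; in eight pairs out of ten the difference changes by at most 1.1 kcal/mol; a lower member can be named at B3LYP/def2-SVP in 334 pairs: at B3LYP-D3(BJ)/def2-SVP the same member is lower in 312, the other in none, and the call is too close in 22; this pair was itself counted for the class.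

In the case of one more pair from this class, no correction is applied: the difference at B3LYP/def2-SVP is taken over at B3LYP-D3(BJ)/def2-SVP, and eight times out of ten that misses by 1.1 kcal/mol or less; the ranking is kept in 312 of 334 ranked pairs; for a single reaction energy the median shift is 7.8 kcal/mol: at least twice a difference's 0.4 kcal/mol; whether either level is right in itself, these counts do not say.

In this pair the difference changes by 1.1 kcal/mol, within the rule's 1.1 kcal/mol; the ranking is the same both times: the trimethylsiloxy member lies lower at B3LYP/def2-SVP and at B3LYP-D3(BJ)/def2-SVP.

How often such an estimate holds was counted on some computed cases of the class; for further cases it may hold less often.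

With the geometries unchanged, a better level, ωB97M-V/def2-TZVP, gives reaction energies of +18.0 kcal/mol for the 3-fluorophenyl member and +16.6 kcal/mol for the trimethylsiloxy member.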